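What is the barrier of this step, and how does its value move with the kind of energy, the level of theory and the medium?

As drawn in `Cl[C:6]1=[CH:8][CH:9]=[CH:3]CC1.O=C[C:7]#[C:5]c1ccccc1>>O=C[C:7]1=[C:5](c2ccccc2)[C@@H:3]2CC[C@@:6]1(Cl)[CH:8]=[CH:9]2`, a chlorine atom sits on C6, one end of the diene, while C3, the other end, carries a hydrogen and stands next to a ring methylene group. This ring has six atoms. In the other reactant, the aldehyde group sits on C7 and the phenyl group on C5, the two carbons of the alkyne. Two bonds form, C6-C7 and C3-C5, so the reacting atoms make a ring of six atoms at the transition state. C8-C9 rises to a double bond, C6-C8 and C9-C3 each drop to a single bond, and C7-C5 ends as a ring double bond.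

The step drawn here, read from left to right, is a Diels-Alder reaction with an alkyne as the dienophile.

Turning an acyl group about its bond to the alkyne carbon can give more than one saddle point, and only one of them is given here, so its barrier is not shown to be the lowest; a check of eight reactions of amide, aldehyde, trifluoromethyl ketone and diester alkynes (b3lyp-d3bj with def2-svp, up to five starts each) found two to four, the two lowest about the same in height on six, close on two.

The forecaster reasoned that the aldehyde group on C7 would draw electron density from the alkyne and make it a good partner for the diene. It reasoned that a diene held in its ring would pay no conformational penalty. It expected the chlorine and the phenyl group to cost something in the approach. The forecaster reasoned that turning a triple bond into a double bond and forming two carbon-carbon sigma bonds should release more energy than an alkene partner would. It expected conjugation of the new alkene with the aldehyde and phenyl groups to add to that gain. It expected the bicyclic framework to trim the gain.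

For all that comes next, unless the sentence names something else, read every energy as electronic energy at ωB97M-V/def2-TZVP on geometries from B3LYP-D3(BJ)/def2-SVP in the gas phase and every barrier as measured from the separated molecules.

The calculation puts the saddle point at a barrier of 20.6 kcal/mol at ωB97M-V/def2-TZVP//B3LYP-D3(BJ)/def2-SVP in the gas phase, in electronic energy, above the separated molecules.

The blind forecast of 19.0 kcal/mol for the barrier in electronic energy above the separated molecules at ωB97M-V/def2-TZVP//B3LYP-D3(BJ)/def2-SVP in the gas phase lies 1.6 kcal/mol under the calculated value and counts as a hit.

Now the kinds of energy, one after the other. Zero-point energy gives a barrier of 21.7 kcal/mol at ωB97M-V/def2-TZVP//B3LYP-D3(BJ)/def2-SVP in the gas phase, in electronic energy with zero-point energy, above the separated molecules. Next stands a barrier of 21.2 kcal/mol at ωB97M-V/def2-TZVP//B3LYP-D3(BJ)/def2-SVP in the gas phase, in enthalpy, above the separated molecules. Free energy then brings a barrier of 35.3 kcal/mol at ωB97M-V/def2-TZVP//B3LYP-D3(BJ)/def2-SVP in the gas phase, in free energy (harmonic, 1 atm), above the separated molecules. With the low modes treated after Grimme, the figure is a barrier of 36.2 kcal/mol at ωB97M-V/def2-TZVP//B3LYP-D3(BJ)/def2-SVP in the gas phase, in free energy (low modes after Grimme, 1 atm), above the separated molecules.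

For dissolved molecules, the standard state of a free energy is the reference concentration, by convention unit molarity, at which each species is counted.

In that standard state the harmonic treatment leaves a barrier of 33.4 kcal/mol at ωB97M-V/def2-TZVP//B3LYP-D3(BJ)/def2-SVP in the gas phase, in free energy (harmonic, 1 M), above the separated molecules. The Grimme treatment there gives a barrier of 34.3 kcal/mol at ωB97M-V/def2-TZVP//B3LYP-D3(BJ)/def2-SVP in the gas phase, in free energy (low modes after Grimme, 1 M), above the separated molecules.

The same geometries can also be taken to other levels of theory. With the saddle point and the minima on both sides kept as optimised at B3LYP-D3(BJ)/def2-SVP, the barrier in electronic energy above the separated molecules in the gas phase comes to 12.9 kcal/mol at B3LYP-D3(BJ)/def2-SVP, 16.7 kcal/mol at B3LYP-D3(BJ)/def2-TZVP, 20.6 kcal/mol at M06-2X/def2-TZVP, 21.8 kcal/mol at ωB97X-D/def2-TZVP and 20.6 kcal/mol at ωB97M-V/def2-TZVP. With B3LYP-D3(BJ)/def2-SVP as the reference, B3LYP-D3(BJ)/def2-TZVP//B3LYP-D3(BJ)/def2-SVP gives a barrier, counted from the separated molecules, that is 3.8 kcal/mol higher, in electronic energy in the gas phase. With B3LYP-D3(BJ)/def2-SVP as the reference, M06-2X/def2-TZVP//B3LYP-D3(BJ)/def2-SVP gives a barrier, counted from the separated molecules, that is 7.7 kcal/mol higher, in electronic energy in the gas phase. With B3LYP-D3(BJ)/def2-SVP as the reference, ωB97X-D/def2-TZVP//B3LYP-D3(BJ)/def2-SVP gives a barrier, counted from the separated molecules, that is 8.9 kcal/mol higher, in electronic energy in the gas phase.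

Last comes the medium. At B3LYP-D3(BJ)/def2-SVP, in electronic energy, a conductor-like polarizable continuum model of toluene in place of the gas phase moves the barrier, counted from the separated molecules, by 0.2 kcal/mol: the two values count as about the same. At B3LYP-D3(BJ)/def2-SVP, in electronic energy, the SMD (solvation model based on density) continuum model of toluene in place of the gas phase raises the barrier, counted from the separated molecules, by 1.6 kcal/mol. At B3LYP-D3(BJ)/def2-SVP, in electronic energy, a conductor-like polarizable continuum model of acetonitrile in place of the gas phase moves the barrier, counted from the separated molecules, by 0.6 kcal/mol: the two values count as about the same. At B3LYP-D3(BJ)/def2-SVP, in electronic energy, the SMD (solvation model based on density) continuum model of acetonitrile in place of the gas phase moves the barrier, counted from the separated molecules, by 0.5 kcal/mol: the two values count as about the same.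

Where does the step lead? The step has a reaction energy of -38.1 kcal/mol at B3LYP-D3(BJ)/def2-SVP in the gas phase, in electronic energy, between the minima at the two ends of the path. The path shows a reaction energy of -42.4 kcal/mol at ωB97M-V/def2-TZVP//B3LYP-D3(BJ)/def2-SVP in the gas phase, in electronic energy, between the minima at the two ends of the path. The two sides show a reaction energy of -48.9 kcal/mol at ωB97M-V/def2-TZVP//B3LYP-D3(BJ)/def2-SVP in the gas phase, in electronic energy, between the separate, relaxed molecules of the two sides.

The blind forecast of -48.0 kcal/mol for the reaction energy in electronic energy between the separate, relaxed molecules of the two sides at ωB97M-V/def2-TZVP//B3LYP-D3(BJ)/def2-SVP in the gas phase lies 0.9 kcal/mol over the calculated value and counts as a hit.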